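Question: what has to happen at the reacting atoms in `Brc1ccc(C[C:3]#[CH:4])cc1.C[BH:1]C>>C[B:1](C)[C:3](Cc1ccc(Br)cc1)=[CH2:4]`?

Answer: C3-B1 and C4-H1 have to be made, and B1-H1 has to be broken. As drawn, from left to right, this step is a hydroboration of an alkyne by a free monomeric borane, boron and hydrogen adding to one side over four centres.

The left side holds two molecules. One is a terminal alkyne: a benzene ring bears a bromine atom and, para to it, a methylene group that leads to C3, and C3 is triply bonded to C4, which carries one hydrogen of its own. The other is dimethylborane, in which B1 holds two methyl groups and H1.

The right side holds one molecule, an alkenylborane. H1 passes from B1 to C4, and C4 is now a terminal carbon with two hydrogens. C3-C4 is drawn as a double bond on this side. C3 carries B1, C4 and the methylene group that leads to the ring, with no hydrogen on it. Boron stands on the inner carbon of the former alkyne, the one with the methylene substituent, and the incoming hydrogen stands on the outer one. B1 holds three carbon atoms, two of them methyl carbons and the third C3.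

Both levels are run on one set of geometries, from B3LYP-D3(BJ)/def2-SVP; each reaction energy is taken between the separate, relaxed molecules of the two sides; the energies are electronic, in the gas phase. The reaction energy of this step is -54.3 kcal/mol at B3LYP-D3(BJ)/def2-SVP, -50.7 kcal/mol at ωB97M-V/def2-TZVP: the reaction energy shifts by +3.6 kcal/mol. Over 155 counted steps of this class, shifts run from +2.9 kcal/mol to +4.3 kcal/mol in eight cases of ten, with a median of +3.7 kcal/mol; this step is among those counted and lies inside that span. With a further step of this class in hand, the estimate of the reaction energy at ωB97M-V/def2-TZVP is the value at B3LYP-D3(BJ)/def2-SVP plus 3.7 kcal/mol, with a margin of 0.8 kcal/mol (how far that span reaches from its median); such a margin covers the move from one level to the other and says nothing of the error left at the second. On this step: -54.3 kcal/mol plus 3.7 kcal/mol gives -50.6 kcal/mol; the value computed at ωB97M-V/def2-TZVP is -50.7 kcal/mol; the two values lie 0.1 kcal/mol apart, inside the margin; if the 3.7 kcal/mol is left out, the gap comes to 3.6 kcal/mol.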